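Three bonds have to form and two have to break in the reaction drawn as `N#CC[CH:1]=[CH2:4].CC(C)[C:5](=[O:10])[O:8][OH:7]>>N#CC[C@@H:1]1[CH2:4][O:7]1.CC(C)[C:5]([OH:10])=[O:8]`: C4-O7, C1-O7 and H7-O10 are new, while O7-H7 and O7-O8 are lost. The alkene `[CH2:4]=[CH:1]CC#N` ends as the epoxide `N#CC[C@@H:1]1[CH2:4][O:7]1`, and the peroxy acid ends as a carboxylic acid. In the drawing, C4-C1 drops to a single bond, C5-O10 drops to a single bond and O8-C5 rises to a double bond.

The pair differs in one group, the one on C5: `CC(C)[C:5](=[O:10])[O:8][OH:7]` carries isopropyl and `Clc1ccc([C:5](=[O:10])[O:8][OH:7])cc1` carries 4-chlorophenyl. The alkene is the same in both. C5 neither gains nor loses a neighbour, but it is joined to O8, which parts from O7, and to O10, which takes up H7. The group stays on C5 through the step and ends in `CC(C)C(=O)O` or `O=C(O)c1ccc(Cl)cc1`. How high is the barrier with each group? How far has each bond come at the transition state, and does that picture differ between the two groups?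

For the energies, unless the sentence names something else, read every energy as electronic energy at ωB97M-V/def2-TZVP on geometries from B3LYP-D3(BJ)/def2-SVP in the gas phase and every barrier as measured from the separated molecules. From the 4-chlorophenyl member to the isopropyl member the barrier in electronic energy above the separated molecules at ωB97M-V/def2-TZVP//B3LYP-D3(BJ)/def2-SVP in the gas phase goes up by 1.7 kcal/mol, from 26.0 kcal/mol to 27.7 kcal/mol.

Each transition state can now be read bond by bond; by bond order is meant the Wiberg bond order in the IAO basis, by charge the IAO charge, at B3LYP-D3(BJ)/def2-SVP. The transition state is early in both members. The bond to open with is O7-O8, at the atom joined to C5, and it stands against the transfer of H7 from O7 to O10, the other event beside C5. For isopropyl, at the transition state of the isopropyl member, O7-H7 is less advanced than O7-O8, and at the transition state of the isopropyl member, O7-O8 is further along than H7-O10. For 4-chlorophenyl, at the transition state of the 4-chlorophenyl member, O7-O8 is further along than O7-H7, and at the transition state of the 4-chlorophenyl member, O7-O8 is further along than H7-O10.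

C1 and C4 belong to the alkene, the partner that stays unchanged between the two members. Where do its two new bonds to O7 stand against the departure of H7? With isopropyl on C5, at the transition state of the isopropyl member, C1-O7 is further along than O7-H7, and C4-O7 is further along than O7-H7 at the transition state of the isopropyl member. With 4-chlorophenyl on C5, C1-O7 is further along than O7-H7 at the transition state of the 4-chlorophenyl member, and C4-O7 is further along than O7-H7 at the transition state of the 4-chlorophenyl member.

What remains is to lay the two transition states beside each other, bond by bond and atom by atom. Set side by side, the two members are about the same in the share of its change in bond order that C4-O7 has made, the share of its change in bond order that C1-O7 has made, the share of its change in bond order that H7-O10 has made, the share of its change in bond order that O7-H7 has made, the share of its change in bond order that O7-O8 has made, the charge on C4, the charge on C1, the charge on O7, the charge on H7, the charge on O8 and the charge on O10, all at the transition state.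

Does the group on C5 show at the far end of the step, where it sits in the carboxylic acid? At that end, the reaction energy in electronic energy between the separate, relaxed molecules of the two sides at ωB97M-V/def2-TZVP//B3LYP-D3(BJ)/def2-SVP in the gas phase for the isopropyl member, -48.6 kcal/mol, is higher than that for the 4-chlorophenyl member, -49.9 kcal/mol.

Finally, for the barriers of the pair, the barrier in electronic energy above the separated molecules at B3LYP-D3(BJ)/def2-SVP in the gas phase for the 4-chlorophenyl member, 14.9 kcal/mol, and that for the isopropyl member, 15.7 kcal/mol, are about the same.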